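`Fc1cc[c:8]([N:1]=[N+:6]=[N-:4])[n:7]c1`

On the drawing, the azide group hangs on C8 of a pyridine ring, and right beside C8 in that ring sits the ring nitrogen N7. Those two neighbours are where the whole job happens. The starting material is `[N-]=[N+]=Nc1ccc(F)cn1`, or, with the reacting atoms labelled, `Fc1cc[c:8]([N:1]=[N+:6]=[N-:4])[n:7]c1`. The azide is a chain of three nitrogens: N1 is attached to C8, N6 is the middle atom with the formal plus charge, and N4 is the end atom with the formal minus charge. N7 has no group on it. The only substituent besides the azide is a fluorine, on the carbon straight across the ring from C8. That carbon is separated from N7 by one ring carbon bearing a hydrogen. The two ring carbons between the fluorine-bearing carbon and C8 each carry a hydrogen as well.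

This is a reaction of one molecule with itself, and no partner comes in. The end of the azide chain bonds to the ring nitrogen: N7-N4 forms. C8-N1, drawn single in the azide, gains double-bond character. N6-N4, drawn double in the azide, ends up as a bond of the new ring. Written in full, the step is `Fc1cc[c:8]([N:1]=[N+:6]=[N-:4])[n:7]c1>>Fc1cc[c:8]2[n:1][n:6][n:4][n:7]2c1`.

The product is `Fc1ccc2nnnn2c1`, labelled `Fc1cc[c:8]2[n:1][n:6][n:4][n:7]2c1`. Nothing is lost or added, so it is an isomer of the starting material. It has two fused rings. One is the old six-membered ring, still with five carbons and one nitrogen. The other is a new five-membered ring with four nitrogens and one carbon. Going round the new ring, the atoms are C8, N1, N6, N4 and N7, and C8 and N7 belong to both rings. The azide has disappeared as a separate group, since all three of its nitrogens now sit in the ring. The fluorine stays on its original carbon, across the six-membered ring from C8.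

For this reaction's class there is a card, counted over 53 reactions that we computed ourselves; as drawn, each is an azide-tetrazole ring closure, and each has a path that joins its two ends; all of them start from a 2-azidopyridine with a group at position 5. The level is ωB97M-V/def2-TZVP//B3LYP-D3(BJ)/def2-SVP in the gas phase, the energies are electronic, and a barrier counts from the minimum at the reactant end of the path. The card's barriers have a median of 20.2 kcal/mol; eight of ten lie between 19.9 kcal/mol and 20.5 kcal/mol. As an estimate for a member left out, the median of the others has a mean absolute error of 0.2 kcal/mol; for 100% of the members it lies within two kcal/mol. Left out in its turn, this reaction is given 20.2 kcal/mol. Its calculated barrier is 21.0 kcal/mol. Among the card's barriers this one lies over the upper end of the span that holds eight of ten. The estimate came out 0.8 kcal/mol too low, a miss larger than the card's mean error of 0.2 kcal/mol. At the saddle point, for N7-N4 the card's middle eight tenths run from 1.97 Å to 1.98 Å, the card's estimate is 1.98 Å, the calculated length 1.95 Å. By how far its bonds have changed, this is an early transition state.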